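Student: How high is the barrier for moving the methyl group in `C=N/C=C(/C)N` over to the neighbouring carbon, and what does the transition state look like?

Let us begin with what a forecaster had in hand before any number existed. It saw the two drawn structures, `C=N/[CH:8]=[C:3](\[NH2:6])[CH3:9]` and `C=N[CH:8]([C-:3]=[NH2+:6])[CH3:9]`, the list of bonds that change, and the method and medium to be used. It saw no energy, no distance and no bond order. What can be read off the drawings is this. The methyl carbon C9 sits on C3, the carbon that also bears the amino nitrogen N6. In the product C9 sits on C8, the carbon next to C3 that carries the imine nitrogen. C9-C3 breaks and C9-C8 forms. C3 is drawn with a negative formal charge in the product and N6 with a positive one. At the saddle point C9, C3 and C8 make up a three-membered ring, with the bond to N6 outside it.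

From these drawings the forecaster reasoned that the product is an amino-substituted carbene, so that the step should be the reverse of the shift by which a carbene collapses to an alkene. It reasoned that such collapses release much energy, so that this direction should cost much energy and should have a large barrier. The forecaster thought that the amino group would support the emerging carbene centre, but that this support could not make up for the lost conjugated double bond. It expected a methyl group to migrate less willingly than a hydrogen would. The forecaster argued that C8 has no cation to pull the methyl group across, and that the imine on C8 would give no help. Since it expected the product to lie high above the reactant, the forecaster concluded that the transition state should look like the product. The methyl group would then be closer to C8 than to C3, with the old bond expected to be the longer of the two.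

Now to the optimised saddle point itself, starting with the geometry. It is a true saddle point with a single imaginary frequency of 624i cm-1. The bond being made starts from nothing and ends as C9-C8 at 1.53 Å at the product end of the path. On the way the calculation finds C9-C8 at 1.98 Å at the transition state. For this new bond, the forecast of 1.85 Å for C9-C8 is 0.13 Å shorter than the calculated value and counts as a hit. The bond being given up starts as C9-C3 at 1.50 Å at the reactant end of the path, and the bridged structure has C9-C3 at 1.90 Å at the transition state. The forecast of 2.05 Å for C9-C3 is 0.15 Å longer than the calculated value and counts as a hit. Even so, the guess that the methyl group would be closer to C8 than to C3 does not hold: the old bond is the shorter of the two.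

Distances are one measure of how far the methyl group has travelled, and bond orders are another. A word on definitions: bond orders are Wiberg bond orders in the IAO basis and charges are IAO charges, at B3LYP-D3(BJ)/def2-SVP. In the three-membered ring we meet C9-C8 with a bond order of 0.46 at the transition state and C9-C3 with a bond order of 0.49. Counted as progress, C9-C8 has covered 46% of the way to its product bond order, and C9-C3 has covered 53% of the way to its product bond order. On average the two forming and breaking bonds stand at 49% of their change in bond order. On the place of the saddle point along the path, the blind forecast that the transition state would be late does not hold: the transition state is central.

That leaves your question about the height. As a convention, energies are given in electronic energy at M06-2X/def2-TZVP//B3LYP-D3(BJ)/def2-SVP in the gas phase, unless something else is named, and a barrier is counted from the minimum at the reactant end of the path. The product end comes with a reaction energy in electronic energy between the minima at the two ends of the path at M06-2X/def2-TZVP//B3LYP-D3(BJ)/def2-SVP in the gas phase that comes to 41.3 kcal/mol. The climb to the bridged structure is a barrier in electronic energy above the minimum at the reactant end of the path at M06-2X/def2-TZVP//B3LYP-D3(BJ)/def2-SVP in the gas phase that comes to 83.1 kcal/mol. Set against that number, the blind forecast of 75.0 kcal/mol for the barrier in electronic energy above the minimum at the reactant end of the path at M06-2X/def2-TZVP//B3LYP-D3(BJ)/def2-SVP in the gas phase lies 8.1 kcal/mol under the calculated value.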